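In `C/[N:7]=[C:2](\c1ccncc1)[O:1][C:4](C)=O>>C[N:7]([C:2](c1ccncc1)=[O:1])[C:4](C)=O`, the bond to be made is N7-C4 and the bond to be broken is O1-C4.

The step drawn here, read from left to right, is a Mumm rearrangement.

What is the molecule on the left? It has an open-chain core built around C2. C2 carries a pyridine ring through the ring carbon opposite the ring nitrogen, and it is joined to N7 by a double bond and to O1 by a single bond. N7 bears a methyl group as its one substituent besides C2. O1 links C2 to C4, the carbonyl carbon of an acetyl group, and C4 also bears a methyl group and a doubly bonded oxygen.

What is the molecule on the right? It is an isomer of the first, and N7 is its centre. N7 carries three carbon substituents: the methyl group, C2 and C4. C2 and C4 are both carbonyl carbons, which makes the product an imide.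

Which atom changes its partner, and what happens at C2? C4 passes from O1 to N7. C2-O1 rises to a double bond, which makes O1 the carbonyl oxygen on C2. C2-N7 drops to a single bond.

By reaction energy is meant the difference between the reactant and the product, each at its lowest located minimum; all energies are electronic energies in the gas phase; both levels are run on one set of geometries, from B3LYP-D3(BJ)/def2-SVP.

This step's reaction energy reads -18.7 kcal/mol at B3LYP-D3(BJ)/def2-SVP and -16.1 kcal/mol at ωB97M-V/def2-TZVP: the reaction energy shifts by +2.6 kcal/mol.

Over 147 counted steps of this class, the shift has its median at +2.3 kcal/mol; +1.5 kcal/mol to +3.1 kcal/mol holds eight of ten; this step is among those counted and lies inside that span.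

For a further step in this class, its reaction energy at B3LYP-D3(BJ)/def2-SVP plus 2.3 kcal/mol stands for the one at ωB97M-V/def2-TZVP, usually to within 0.8 kcal/mol, as far as that span reaches from the median; the margin is on the shift between the two levels alone, not on how accurate either level is.

Applied to this step, the rule turns -18.7 kcal/mol into -16.4 kcal/mol (plus 2.3 kcal/mol); the calculation at ωB97M-V/def2-TZVP has -16.1 kcal/mol, 0.3 kcal/mol away, inside the margin.

How often such an estimate holds was counted on some computed cases of the class; for further cases it may hold less often.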